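`N#CC[C:3]1=[CH:6][CH2:5][C:9](=O)[O:7][C@H:1]1c1ccccc1`

Start with what sits on the reacting atoms, as you can read it from the drawing: C1 bears a phenyl ring and is bonded to the ring oxygen O7, C3 bears a cyanomethyl group, and C9 is a carbonyl carbon bonded to O7 and C5. Here is the step: `N#CC[C:3]1=[CH:6][CH2:5][C:9](=O)[O:7][C@H:1]1c1ccccc1>>N#CC/[C:3]([CH:6]=[CH2:5])=[CH:1]\c1ccccc1.O=[C:9]=[O:7]`. As drawn, from left to right, this step is a retro-hetero-Diels-Alder loss of carbon dioxide from a 3,6-dihydro-2-pyranone to a diene.

Which bonds change? C5-C9 and C1-O7 break. C5-C6 and C3-C1 each rise to a double bond, O7-C9 rises to a double bond, and C6-C3 drops to a single bond. Carbon dioxide leaves the ring.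

What would you expect from the structures alone? The forecaster reasoned that partial conjugation of the phenyl ring with the new double bond at C1 would lower the barrier. It expected the very strong carbon-oxygen double bonds of carbon dioxide to help as well. The forecaster judged that two sigma bonds had to break in concert with little lone-pair help, and it reasoned that this would take strong heating. The forecaster reasoned that these two broken sigma bonds would roughly balance the new carbon-oxygen pi bond and the new conjugated diene. It expected phenyl conjugation to tip the reaction energy downhill.

So how high is the climb? Fix your terms before you count: unless something else is named, an energy here is an electronic energy at ωB97M-V/def2-TZVP on geometries from B3LYP-D3(BJ)/def2-SVP in the gas phase, and a barrier is counted from the reactant at its lowest located minimum. The calculation gives a barrier of 42.7 kcal/mol in electronic energy above the reactant at its lowest located minimum at ωB97M-V/def2-TZVP//B3LYP-D3(BJ)/def2-SVP in the gas phase. On the height of the saddle point, the blind forecast of 42.0 kcal/mol for the barrier in electronic energy above the reactant at its lowest located minimum at ωB97M-V/def2-TZVP//B3LYP-D3(BJ)/def2-SVP in the gas phase lies 0.7 kcal/mol under the calculated value and counts as a hit.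

Now walk through the kinds of energy. Next comes a barrier of 40.5 kcal/mol in electronic energy with zero-point energy above the reactant at its lowest located minimum at ωB97M-V/def2-TZVP//B3LYP-D3(BJ)/def2-SVP in the gas phase. The thermal step brings you to a barrier of 40.6 kcal/mol in enthalpy above the reactant at its lowest located minimum at ωB97M-V/def2-TZVP//B3LYP-D3(BJ)/def2-SVP in the gas phase.

The free energy of activation is the free energy of the saddle point minus that of the starting minimum, and it is the quantity that enters a rate. Here you have a barrier of 41.2 kcal/mol in free energy (harmonic, 1 atm) above the reactant at its lowest located minimum at ωB97M-V/def2-TZVP//B3LYP-D3(BJ)/def2-SVP in the gas phase. What about the low modes? Their treatment gives a barrier of 40.6 kcal/mol in free energy (low modes after Grimme, 1 atm) above the reactant at its lowest located minimum at ωB97M-V/def2-TZVP//B3LYP-D3(BJ)/def2-SVP in the gas phase. And the standard state? There you find a barrier of 41.2 kcal/mol in free energy (harmonic, 1 M) above the reactant at its lowest located minimum at ωB97M-V/def2-TZVP//B3LYP-D3(BJ)/def2-SVP in the gas phase, and beside it a barrier of 40.6 kcal/mol in free energy (low modes after Grimme, 1 M) above the reactant at its lowest located minimum at ωB97M-V/def2-TZVP//B3LYP-D3(BJ)/def2-SVP in the gas phase.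

Where does the count begin? The minimum at the end of the path is a starting point of its own, and from there you read a barrier of 40.9 kcal/mol in electronic energy above the minimum at the reactant end of the path at ωB97M-V/def2-TZVP//B3LYP-D3(BJ)/def2-SVP in the gas phase.

Where does the step lead? The path ends at a -2.7 kcal/mol reaction energy in electronic energy between the minima at the two ends of the path at ωB97M-V/def2-TZVP//B3LYP-D3(BJ)/def2-SVP in the gas phase. The step shows a -4.3 kcal/mol reaction energy in electronic energy between the minima at the two ends of the path at B3LYP-D3(BJ)/def2-SVP in the gas phase. The molecules give a 0.9 kcal/mol reaction energy in electronic energy between the separate, relaxed molecules of the two sides at ωB97M-V/def2-TZVP//B3LYP-D3(BJ)/def2-SVP in the gas phase. The blind forecast of -4.0 kcal/mol for the reaction energy in electronic energy between the separate, relaxed molecules of the two sides at ωB97M-V/def2-TZVP//B3LYP-D3(BJ)/def2-SVP in the gas phase lies 4.9 kcal/mol under the calculated value.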